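Two formamides, `O=[CH:5][NH:3]C1CC1` and `O=[CH:5][NH:3]CCO`. As drawn, C5 carries H5 and the carbonyl oxygen in both, and N3 carries H3 plus the group that varies: a cyclopropyl ring in one, a 2-hydroxyethyl chain in the other. So the change sits directly on a reacting atom. H5-H3 forms, C5-H5 and N3-H3 break, and C5-N3 rises to a double bond. The products are dihydrogen plus `O=C=NC1CC1` or `O=C=NCCO`. In both members the reacting atoms form a ring of four atoms at the transition state.

The forecaster reasoned that the cyclopropyl ring would be a mild donor toward N3 and would support the developing double bond. The forecaster judged that the chain would give slightly less donation. It also expected the hydroxyl to reach back to the carbonyl oxygen or to H3 in the reactant minimum. It reasoned that this contact would stabilize the reactant and would have to loosen on the way to the transition state. The forecaster concluded that the cyclopropyl member would have the lower barrier and that a gap would separate the two.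

What follows is electronic energy at ωB97M-V/def2-TZVP on geometries from B3LYP-D3(BJ)/def2-SVP in the gas phase wherever nothing else is named, with each barrier counted from the minimum at the reactant end of the path. On the order of the two members, the blind forecast that the cyclopropyl member would have the lower barrier holds: the barrier in electronic energy above the minimum at the reactant end of the path at ωB97M-V/def2-TZVP//B3LYP-D3(BJ)/def2-SVP in the gas phase for the cyclopropyl member, 84.1 kcal/mol, is lower than that for the 2-hydroxyethyl member, 86.0 kcal/mol. The blind forecast of 2.5 kcal/mol for the gap by which the cyclopropyl member would lie below the other, both barriers taken in electronic energy above the minimum at the reactant end of the path at ωB97M-V/def2-TZVP//B3LYP-D3(BJ)/def2-SVP in the gas phase, came out 0.6 kcal/mol too large, which counts as a hit. In the calculation, going from the ring to the chain, the barrier in electronic energy above the minimum at the reactant end of the path at ωB97M-V/def2-TZVP//B3LYP-D3(BJ)/def2-SVP in the gas phase of the 2-hydroxyethyl member lies 1.9 kcal/mol above that of the cyclopropyl member.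

Now the transition states. Charges are IAO charges and bond orders are Wiberg bond orders in the IAO basis, at B3LYP-D3(BJ)/def2-SVP. The transition state is central in both members.

N3 bears the group. The bond to look at now is N3-H3. N3-H3 at the transition state of the cyclopropyl member, 1.39 Å, and that bond at the transition state of the 2-hydroxyethyl member, 1.41 Å, are about the same. Next comes C5-H5. The cyclopropyl member shows a C5-H5 distance of 1.53 Å at the transition state of the cyclopropyl member, and the 2-hydroxyethyl member shows a C5-H5 distance of 1.50 Å at the transition state of the 2-hydroxyethyl member. Then the new bond between the two hydrogens: H5-H3 at the transition state of the cyclopropyl member, 1.00 Å, and H3-H5 at the transition state of the 2-hydroxyethyl member, 0.99 Å, are about the same.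

How evenly do the bonds change? C5-H5 is further along than H5-H3 at the transition state of the cyclopropyl member, and at the transition state of the cyclopropyl member, N3-H3 is further along than H5-H3. Also, N3-H3 and C5-H5 are about equally far along at the transition state of the cyclopropyl member. Turning to the chain, C5-H5 is further along than H3-H5 at the transition state of the 2-hydroxyethyl member, and at the transition state of the 2-hydroxyethyl member, H3-H5 is less advanced than N3-H3.

Charges now, with the nitrogen end of the ring in view: the charge on N3 at the transition state of the cyclopropyl member, -0.40 e, and that at the transition state of the 2-hydroxyethyl member, -0.40 e, are about the same, and the charge on H3 at the transition state of the cyclopropyl member, 0.23 e, and that at the transition state of the 2-hydroxyethyl member, 0.25 e, are about the same. At the formyl end, the charge on C5 at the transition state of the cyclopropyl member, 0.46 e, and that at the transition state of the 2-hydroxyethyl member, 0.44 e, are about the same, and the charge on H5 at the transition state of the 2-hydroxyethyl member, -0.07 e, is more positive than that at the transition state of the cyclopropyl member, -0.11 e.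

The step ends with a reaction energy for the cyclopropyl member of 26.6 kcal/mol in electronic energy between the minima at the two ends of the path at ωB97M-V/def2-TZVP//B3LYP-D3(BJ)/def2-SVP in the gas phase. Beside it stands a reaction energy for the 2-hydroxyethyl member of 27.6 kcal/mol in electronic energy between the minima at the two ends of the path at ωB97M-V/def2-TZVP//B3LYP-D3(BJ)/def2-SVP in the gas phase.

Last, the level used for the geometries, for comparison: there the calculation has a barrier for the cyclopropyl member of 80.9 kcal/mol in electronic energy above the minimum at the reactant end of the path at B3LYP-D3(BJ)/def2-SVP in the gas phase. Next to it stands a barrier for the 2-hydroxyethyl member of 84.5 kcal/mol in electronic energy above the minimum at the reactant end of the path at B3LYP-D3(BJ)/def2-SVP in the gas phase.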